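Which groups sit on or next to the reacting atoms? The step is drawn as `O=[C:1]=[C:9](OC(F)(F)F)/[CH:6]=[CH:2]\[CH:8]=[CH2:5]>>O=[C:1]1[CH2:5][CH:8]=[CH:2][CH:6]=[C:9]1OC(F)(F)F`.

As drawn, from left to right, this step is a six-electron ring closure of a dienylketene to a cyclohexa-2,4-dienone.

What stands at the two ends of the open chain? C1 is the central carbon of the ketene, double-bonded to its oxygen and to C9. C9 bears the trifluoromethoxy group, attached through its oxygen, and joins the ketene to the chain at C6. At the far end stands C5, a methylene end double-bonded to C8. The double bond C6-C2 is drawn cis, with C9 and C8 on one side of it.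

Which bonds change? C1-C5 forms. C1-C9 drops to a single bond, C6-C2 drops to a single bond, and C8-C5 drops to a single bond. C9-C6 rises to a double bond, and C2-C8 rises to a double bond.

What is new in the product? It holds a six-membered carbocycle. In that ring C1 is a ketone carbon bonded to C5 and C9, and C5 bears two hydrogens.

Counted from the reactant at its lowest located minimum: electronic energies, gas phase, geometries from B3LYP-D3(BJ)/def2-SVP throughout.

+0.4 kcal/mol: by so much this step's barrier moves from B3LYP-D3(BJ)/def2-SVP, 6.3 kcal/mol, to B3LYP-D3(BJ)/def2-TZVP, 6.7 kcal/mol. Its class, 115 steps computed alike, has a median of +1.3 kcal/mol for that change, with eight of ten from +0.9 kcal/mol to +1.8 kcal/mol: this step lies under the lower end of that span. In eight of ten or more of these steps the class's median, added to the barrier at B3LYP-D3(BJ)/def2-SVP, gave the barrier at B3LYP-D3(BJ)/def2-TZVP to within 0.5 kcal/mol: on a next step of the class computed alike allow for that much. On this step itself the barrier at B3LYP-D3(BJ)/def2-SVP lies 0.4 kcal/mol from the one at B3LYP-D3(BJ)/def2-TZVP; the median added brings it to 7.6 kcal/mol, 0.9 kcal/mol away: outside the allowance; here the barrier at B3LYP-D3(BJ)/def2-SVP taken as it is lies nearer than the sum. The 115 steps counted include this step.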